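How does this reaction run, from the two molecules on the left to the ring on the right: `CC/[N:1]=[N+:5](\C)[N-:3]C(C)=O.Br[C:7]#[CH:6]>>CC[N:1]1[N:5](C)[N:3](C(C)=O)[CH:6]=[C:7]1Br`?

Let us start with what the drawing itself tells you. In the azimine `CC/[N:1]=[N+:5](\C)[N-:3]C(C)=O` three nitrogens stand in a chain, N1, N5 and N3, with N5 in the middle. N1 carries an ethyl group and is joined to N5 by a double bond. N5 carries a methyl group and the formal positive charge. N3 carries an acetyl group and the formal negative charge. The alkyne `[CH:6]#[C:7]Br` has a triple bond between C7 and C6, with bromine on C7 and hydrogen on C6.

Now compare this with the right-hand side. N1 is bonded to C7 and N3 to C6, so two bonds form: N1-C7 and N3-C6. N1-N5 drops to a single bond. C7-C6 is drawn as a double bond on that side. Each group stays where it was: ethyl on N1, methyl on N5, acetyl on N3, bromine on C7, hydrogen on C6. The product is a five-membered ring with no formal charges. Bromine thus ends up on the ring carbon next to the nitrogen with the ethyl group.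

The step drawn here, read from left to right, is a 1,3-dipolar cycloaddition of an azimine to an alkyne. Along the path the bonds change in one stage.

Now we walk along the path, and two conventions come with it. First, energies are given in electronic energy at B3LYP-D3(BJ)/def2-SVP in the gas phase, unless something else is named, and a barrier is counted from the complex of the two partners. Second, bond orders are Wiberg bond orders in the IAO basis.

Keep your eye on the atom pairs N1 and C7, N3 and C6. At 25% of the stretch of the path in which the bonds change the electronic energy at B3LYP-D3(BJ)/def2-SVP in the gas phase is 12.2 kcal/mol above the complex of the two partners, with N1-C7 at 2.46 Å (bond order 0.15), N3-C6 at 2.27 Å (0.19).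

Where does the transition state lie on this stretch? The transition state comes at 39% of the stretch of the path in which the bonds change. How far have the bond changes come there? Judged by how far the bond changes have come at the transition state, 26% on average (under 40% early, over 60% late), the transition state is early; the per cent of the stretch says where it lies on the way, which is another measure. And how high does the path go at that point? The calculation finds a 13.5 kcal/mol barrier in electronic energy above the complex of the two partners at B3LYP-D3(BJ)/def2-SVP in the gas phase. Beside it stands a 17.9 kcal/mol barrier in electronic energy above the complex of the two partners at ωB97M-V/def2-TZVP//B3LYP-D3(BJ)/def2-SVP in the gas phase.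

Now turn to N1 and C7, N3 and C6 once more. At 75% of the stretch of the path in which the bonds change the electronic energy at B3LYP-D3(BJ)/def2-SVP in the gas phase is 6.1 kcal/mol below the complex of the two partners, with N1-C7 at 1.86 Å (bond order 0.72), N3-C6 at 1.72 Å (0.81). The point at 75% of that stretch is not the path's end: its energy stands 57.2 kcal/mol above the minimum at the product end of the path. The calculation gives a reaction energy in electronic energy between the minima at the two ends of the path at B3LYP-D3(BJ)/def2-SVP in the gas phase that comes to -63.3 kcal/mol.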